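Groups sitting on the reacting atoms, read straight off the drawing: `COC(=O)[CH:2]=[N+:6]=[N-:8].CCN(C)[C:3]#[N:5]>>CCN(C)[C:3]1=[N:5][N:8]=[N:6][C@@H:2]1C(=O)OC`. As drawn, from left to right, this step is a 1,3-dipolar cycloaddition of a diazo compound to a cyano group. Left side, molecule one: the diazo compound `COC(=O)[CH:2]=[N+:6]=[N-:8]`. Its C2 carries a methyl ester group and one hydrogen, and the diazo unit runs from C2 through N6 to the terminal N8, drawn with a plus charge on N6 and a minus charge on N8. Left side, molecule two: `CCN(C)[C:3]#[N:5]`. Here C3 is the cyano carbon, triple-bonded to N5, and an amino nitrogen bearing one ethyl and one methyl group sits on C3. Right side: one molecule, `CCN(C)[C:3]1=[N:5][N:8]=[N:6][C@@H:2]1C(=O)OC`, a five-membered ring made of C2, C3, N5, N8 and N6, drawn with no formal charges. Two bonds are new there: C2-C3, joining the ester-bearing carbon to the cyano carbon, and N8-N5, joining the terminal atom of the diazo unit to the terminal atom of the cyano group. No bond is gone outright as drawn. C2-N6 drops to a single bond, and C3-N5 drops from a triple to a double bond. C2 is a stereocentre in the product as drawn, with one configuration given; neither reactant has a stereocentre. The level is B3LYP-D3(BJ)/def2-SVP in the gas phase, for geometries and harmonic frequencies too; each reaction energy is the difference between the separate, relaxed molecules of the two sides: what the product side has, less what the reactant side has; the class is one in which two molecules become one; 298.15 K, every species an ideal gas at 1 atm. The correction of this step is +17.6 kcal/mol: its reaction energy is -16.9 kcal/mol in electronic energy and 0.7 kcal/mol in free energy. +14.9 kcal/mol is the entropy term by itself: two freely moving molecules have become one, which trades translation and rotation for vibration; the remaining +2.7 kcal/mol of the correction comes from zero-point energy and thermal enthalpy. Across all classes, over 22,021 computed steps in which two molecules become one (none larger than 28 non-hydrogen atoms), the middle one of the corrections is +18.1 kcal/mol; four in five stay between +16.1 kcal/mol and +19.7 kcal/mol; where no class is known, add 18.1 kcal/mol to the electronic reaction energy and keep a margin of 2.0 kcal/mol. That margin comes from the classes counted, most of them cycloadditions, and does not hold for every class: many steps that join two molecules add only about 15 kcal/mol. Narrowed to this class (63 counted steps) the median correction is +17.2 kcal/mol and four in five fall between +15.9 kcal/mol and +17.8 kcal/mol; the step told here stands inside that range. The finer rule puts the reaction energy in free energy of a further step of the class at its electronic reaction energy plus 17.2 kcal/mol, margin 1.3 kcal/mol, as far as that range reaches from the median; what the margin covers is the correction's spread, not the error of a reaction energy. This step by the coarser rule: 1.2 kcal/mol, against 0.7 kcal/mol from the calculation, a gap of 0.5 kcal/mol, inside that rule's margin of 2.0 kcal/mol. With the class's median instead, -16.9 kcal/mol plus 17.2 kcal/mol makes 0.3 kcal/mol, 0.4 kcal/mol away from the computed 0.7 kcal/mol, inside the class's margin of 1.3 kcal/mol; the nearer estimate is the class's.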